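A: Start with the drawn step, `C[C@H:6]1[C:4](=[O:1])[CH2:2][CH:3]=[C:5]1c1cccc(C#N)c1>>C/[CH:6]=[C:5](/c1cccc(C#N)c1)[CH:3]=[CH2:2].[C-:4]#[O+:1]`. The carbonyl carbon C4 holds O1 and has two carbon neighbours, C6 and C2. C6 bears a methyl group and a hydrogen, and C2 is a methylene.

B: And beyond those two?

A: C6 is bonded to C5, and C5 bears a benzene ring with a cyano group in the meta position. C5 is double-bonded to C3, and C3 is bonded to C2, so the chain closes back on C4.

B: How large is that ring?

A: Five atoms in the drawn ketone.

B: What has to change to reach the right-hand side?

A: Two bonds break, C6-C4 and C2-C4, and C4 leaves with O1 as carbon monoxide. C6-C5 and C3-C2 each rise to a double bond, C4-O1 rises to a triple bond, and C5-C3 drops to a single bond. What remains is a chain of four carbons, C6, C5, C3 and C2, with the methyl group on C6 and the benzene ring on C5.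

B: Does the cyano group take part in the drawn changes?

A: In the drawing its bonds stay as they are, and so do those of the benzene ring.

B: And the methyl group?

A: It stays on C6, and C6 keeps its hydrogen.

B: What name does the step carry?

A: The step drawn here, read from left to right, is a cheletropic loss of carbon monoxide from a cyclic ketone to a diene.

B: Before any numbers, what are the terms?

A: For the energies, the level is B3LYP-D3(BJ)/def2-SVP in the gas phase and the energies are given in electronic energy, unless something else is named; a barrier is counted from the minimum at the reactant end of the path. For the bonds, bond orders are Wiberg bond orders in the IAO basis.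

B: What do C6-C4 and C2-C4 look like on the way up the barrier?

A: At 49% of the stretch of the path in which the bonds change the electronic energy at B3LYP-D3(BJ)/def2-SVP in the gas phase is 56.7 kcal/mol above the minimum at the reactant end of the path, with C6-C4 at 1.95 Å (bond order 0.54), C2-C4 at 2.21 Å (0.40).

B: Where does the transition state lie for the loss of C4?

A: The transition state lies at 55% of the stretch of the path in which the bonds change. Judged by how far the bond changes have come, the transition state is central.

B: How high is the barrier to the loss of C4?

A: The climb to it comes out as a 57.4 kcal/mol barrier in electronic energy above the minimum at the reactant end of the path at B3LYP-D3(BJ)/def2-SVP in the gas phase. Beside it stands a 59.8 kcal/mol barrier in electronic energy above the minimum at the reactant end of the path at ωB97M-V/def2-TZVP//B3LYP-D3(BJ)/def2-SVP in the gas phase. Along the path the bonds change in one stage.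

B: And C6-C4 and C2-C4 further along the path?

A: At 75% of the stretch of the path in which the bonds change the electronic energy at B3LYP-D3(BJ)/def2-SVP in the gas phase is 51.9 kcal/mol above the minimum at the reactant end of the path, with C6-C4 at 2.27 Å (bond order 0.20), C2-C4 at 2.48 Å (0.13). The point at 75% of that stretch is not the path's end: its energy stands 21.3 kcal/mol above the minimum at the product end of the path. Next comes a reaction energy in electronic energy between the minima at the two ends of the path at B3LYP-D3(BJ)/def2-SVP in the gas phase that comes to 30.6 kcal/mol.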